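Two groups sit next to the reacting atoms of `COC(=O)[C:5]1=[C:6]([N+](=O)[O-])[CH2:9][S:4](=O)(=O)[CH2:7]1>>COC(=O)[C:5]([C:6]([N+](=O)[O-])=[CH2:9])=[CH2:7].O=[S:4]=O`: the methoxycarbonyl group on C5 and the nitro group on C6. The ester is attached through its carbonyl carbon to C5, and the nitro group through its nitrogen to C6. These two carbons are joined by the ring double bond, and neither bears a hydrogen. C7 is a methylene carbon attached to C5, C9 a methylene carbon attached to C6, and both methylene carbons are bonded to S4, which carries two oxo oxygens. The reactant is a cyclic sulfone, a five-membered ring of four carbons and one sulfur atom. In the reaction C9-S4 and C7-S4 break, and S4 departs with its two oxygens as sulfur dioxide, a molecule of its own. In the carbon skeleton, C9-C6 rises to a double bond, C5-C7 rises to a double bond, and C6-C5 drops to a single bond. The ring is gone: the organic product is an open chain of four carbons with C9 and C7 as its two methylene ends. 32 reactions that we have computed ourselves make up a card (a summary in numbers, counted over reactions of one class) of this reaction's class: each is, as drawn, a cheletropic loss of sulfur dioxide from a 3-sulfolene to a diene; without exception they start from a 3,4-disubstituted 3-sulfolene with a methoxy, methoxycarbonyl, phenyl or trifluoromethyl group on a double-bond carbon of the ring; each holds 14 to 20 non-hydrogen atoms in all. Among the card's reactions the group on the other double-bond carbon changes. Electronic energies throughout, at ωB97M-V/def2-TZVP//B3LYP-D3(BJ)/def2-SVP in the gas phase; barriers are measured from the minimum at the reactant end of the path. From 33.2 kcal/mol to 35.6 kcal/mol run the middle eight tenths of the card's barriers; the median of all is 33.7 kcal/mol. The card checks itself: one member is left out and estimated by the median of the rest, and so each in turn; the mean miss is 1.3 kcal/mol, and 81% of the members are met within two kcal/mol. Without this reaction in the count the card's median, its estimate, is 33.6 kcal/mol. For this reaction the calculation gives a barrier of 33.7 kcal/mol. This barrier lies inside the span in which eight of ten of the card's barriers lie. The estimate is 0.1 kcal/mol too low; this miss is smaller than the card's mean error, 1.3 kcal/mol. The card tells the two breaking bonds by their length: in each of its reactions the shorter one and the longer one; at the saddle point, in eight of ten of the card's reactions the shorter breaking bond (C9-S4 here) measures between 2.09 Å and 2.30 Å; the card's estimate is 2.22 Å, the calculated length 2.30 Å; in eight of ten of the card's reactions the longer breaking bond (C7-S4 here) measures between 2.35 Å and 2.45 Å; the card's estimate is 2.41 Å, the calculated length 2.36 Å.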